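All the forecaster had was the drawing of the step, `C/[CH:6]=[CH:2]/[CH:3]=[CH2:9].C/[N:7]=[CH:8]/c1ccncc1>>C[C@H:6]1[CH:2]=[CH:3][CH2:9][C@@H:8](c2ccncc2)[N:7]1C`, along with the bonds that change, the level and the medium. It saw no energy, no length and no orbital from the calculation. The step drawn here, read from left to right, is a hetero-Diels-Alder reaction of a diene with a heterodienophile. Partner A is `[CH2:9]=[CH:3]/[CH:2]=[CH:6]/C`, which bears C2, C3, C6 and C9, and partner B is `C/[N:7]=[CH:8]/c1ccncc1`, which bears N7 and C8.

Read the drawing atom by atom. C9, the bare methylene end of partner A, ends up bonded to C8, the imine carbon that carries the pyridyl ring. C6, the end of partner A that carries a methyl group, ends up bonded to N7, which carries the other methyl group. So C9-C8 and C6-N7 are the two new bonds, and they close a six-membered ring made of C6, C2, C3, C9, C8 and N7. C8-N7 drops to a single bond. C3-C2 rises to a double bond, while C9-C3 and C2-C6 each drop to a single bond.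

The forecaster reasoned that C8 would be the electrophilic end of the imine. It thought the pyridyl ring would sharpen that. It expected C9-C8 to be the tighter of the two forming bonds at the transition state. The forecaster argued that N7 would be the weaker end and that the methyl groups on N7 and C6 would hold C6-N7 back. That bond was expected to stay clearly longer. For the barrier, the forecaster reasoned that a neutral imine with no acid present would be a sluggish partner. It thought the one methyl group on the diene would give it small help. The forecaster argued that bringing two molecules together would add an entropic cost on top of the electronic climb. The forecaster judged that the forming bonds would still be stretched well past their final lengths at the top. It concluded that the transition state would be central.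

The new bonds in the finished ring serve as the ruler: the calculation has C9-C8 at 1.54 Å at the product end of the path and C6-N7 at 1.47 Å. Turning to the transition state, the optimised structure has C9-C8 at 2.25 Å at the transition state. The forecast of 2.15 Å for C9-C8 was 0.10 Å too short, which counts as a hit. Its neighbour across the ring comes in with C6-N7 at 1.98 Å. The forecast of 2.45 Å for C6-N7 was 0.47 Å too long.

Next comes the price of reaching that geometry. Unless something else is named, an energy here is a free energy (harmonic, 1 atm) at ωB97M-V/def2-TZVP on geometries from B3LYP-D3(BJ)/def2-SVP in the gas phase and a barrier is counted from the separated molecules. In the separate molecules, the gap from the HOMO of partner B to the LUMO of partner A at B3LYP-D3(BJ)/def2-SVP, 6.2 eV, is larger than the gap from the HOMO of partner A to the LUMO of partner B at B3LYP-D3(BJ)/def2-SVP, 4.4 eV. Bending the partners and letting them meet gives the electronic account: the 28.7 kcal/mol of electronic energy to distort partner A, the 9.7 kcal/mol of electronic energy to distort partner B and the electronic interaction energy of -21.0 kcal/mol between them add up to the barrier of 17.4 kcal/mol in electronic energy above the separated molecules at B3LYP-D3(BJ)/def2-SVP in the gas phase. Going from the gas phase to the SMD (solvation model based on density) continuum model of acetonitrile at B3LYP-D3(BJ)/def2-SVP, in electronic energy, moves the barrier, counted from the separated molecules, by 0.6 kcal/mol: the two values count as about the same.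

Now the free-energy barrier. Level after level on the same structures (the saddle point and the minima on both sides, from B3LYP-D3(BJ)/def2-SVP), the barrier in free energy (harmonic, 1 atm) above the separated molecules in the gas phase reads 33.5 kcal/mol at B3LYP-D3(BJ)/def2-SVP, 47.5 kcal/mol at B3LYP/6-31G(d), 34.2 kcal/mol at PBE0-D3(BJ)/def2-TZVP, 36.6 kcal/mol at ωB97X-D/def2-SVP and 39.1 kcal/mol at ωB97M-V/def2-TZVP. The blind forecast of 33.0 kcal/mol for the barrier in free energy (harmonic, 1 atm) above the separated molecules at ωB97M-V/def2-TZVP//B3LYP-D3(BJ)/def2-SVP in the gas phase was 6.1 kcal/mol too low. Over the whole step, the calculation gives a -11.8 kcal/mol reaction energy at ωB97M-V/def2-TZVP//B3LYP-D3(BJ)/def2-SVP in the gas phase, in free energy (harmonic, 1 atm), between the separate, relaxed molecules of the two sides.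

How far have the bonds moved at the transition state? The bond orders are of Wiberg's kind, in the IAO basis and the charges are IAO charges, at B3LYP-D3(BJ)/def2-SVP. The ring carbons of partner A show a C3-C2 bond order of 1.45 at the transition state, a C9-C3 bond order of 1.45 and a C2-C6 bond order of 1.35. The imine link stands at a C8-N7 bond order of 1.44. For the new bonds, C9-C8 has covered 36% of the way to its product bond order, and C6-N7 has covered 49% of the way to its product bond order. The path runs in one stage. On average the two forming bonds stand at 42% of their change in bond order at the transition state, with a synchronicity of 0.85 at the transition state. The blind forecast that the transition state would be central holds: the saddle point is central.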